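What sits at the reacting atoms of this step, and which bonds does it change?

Take the drawing first, `c1cc([C:4]#[C:9][CH2:3][O:5][CH:8]=[CH2:7])co1>>c1cc([C:4]([CH2:7][CH:8]=[O:5])=[C:9]=[CH2:3])co1`: a furan ring sits on the alkyne carbon C4, and the oxygen O5 carries a vinyl group made of C8 and C7. The step drawn here, read from left to right, is a propargyl Claisen-type [3,3]-sigmatropic rearrangement to an allene.

On the left stands `[CH2:7]=[CH:8][O:5][CH2:3][C:9]#[C:4]c1ccoc1`, an ether with two different groups on its oxygen. O5 is bonded to C8 of the vinyl group and to the methylene carbon C3, and C3 is bonded to C9, the other alkyne carbon. C7 is a terminal methylene carbon, and C8 bears one hydrogen. The furan ring is joined to C4 through a ring carbon that has no bond to the ring oxygen.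

On the right stands `[CH2:3]=[C:9]=[C:4]([CH2:7][CH:8]=[O:5])c1ccoc1`. C9 is the central carbon of the allene, and C3 is its methylene end. The aldehyde group is made of C8 and O5, and C7 is the methylene link between that group and C4.

The new bond is C7-C4, and O5-C3 is gone. C8-O5 rises to a double bond, and C7-C8 drops to a single bond. C3-C9 rises to a double bond, and C9-C4, drawn triple on the left, is drawn double on the right.

The energies are electronic, in the gas phase; one set of geometries, optimised at B3LYP-D3(BJ)/def2-SVP, serves both levels; each reaction energy is taken between the reactant and the product, each at its lowest located minimum. For this step the calculation gives a reaction energy of -17.9 kcal/mol at M06-2X/def2-TZVP and of -21.1 kcal/mol at ωB97M-V/def2-TZVP; that is a shift of -3.2 kcal/mol. Within the class, over 197 counted steps, the shift has a median of -3.1 kcal/mol, eight of ten from -3.8 kcal/mol to -2.7 kcal/mol; this step is among those counted and lies inside that span. For a further step of this class, the estimate of the reaction energy at ωB97M-V/def2-TZVP is the value at M06-2X/def2-TZVP less 3.1 kcal/mol, usually to within 0.7 kcal/mol, that span's farthest reach from its median; what the margin covers is the shift's spread among the counted steps, not the error of either level. Worked on this step, -17.9 kcal/mol less 3.1 kcal/mol makes -21.0 kcal/mol, where ωB97M-V/def2-TZVP gives -21.1 kcal/mol; the two values lie 0.1 kcal/mol apart, inside the margin.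

How often such an estimate holds was counted on some computed cases of the class; for further cases it may hold less often.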